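We start where the forecaster started, with what it could see: the structures, the bonds that change, the level and the medium. It could see no number from the calculation, no energy, no length and no charge. Let us put the step on the board: `N[C:9](=O)[CH2:7][CH2:3][O:2]O>>[CH2:3]=[CH2:7].N[C:9](=O)[O:2]O`.

On the left we have one chain of atoms. C9 is the carbonyl carbon of a primary amide, and it carries the amino group. C7 and C3 are two methylene carbons, and C3 holds O2, the inner oxygen of a hydroperoxy group. On the right the chain has come apart into two molecules. C9-O2 forms, C7-C9 breaks, C3-O2 breaks and C3-C7 rises to a double bond. One product is ethylene, made from C3 and C7. The other keeps the amide and has the hydroperoxy group bonded directly at C9. C9, C7, C3 and O2 are the reacting atoms, and they form a ring of four atoms at the transition state.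

What can a chemist make of that with nothing else at hand? The forecaster reasoned that two sigma bonds would shuffle through a four-centre ring in one formally forbidden event. The forecaster judged that such a ring would be poor in orbital overlap, and it concluded that the barrier should stand above ordinary pericyclic values. The forecaster thought that the groups on the ring should soften this. The carbonyl at C9 should offer O2 the usual nucleophilic approach, with the amide spreading the incoming charge. The outer hydroxyl oxygen should make O2 a reasonable leaving group from C3 and a reasonable partner for C9. With that help the barrier was expected to stand beneath that of a bare hydrocarbon four-centre process. The forecaster reasoned that a small overall energy change and a single cycle of bond changes should give a central transition state. The forecaster expected both breaking bonds to be stretched beyond their normal lengths. It expected C7-C9 to stand longer than C3-O2, with the carbon-carbon cleavage trailing the carbon-oxygen cleavage.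

Now we turn to the calculation, under one convention: unless something else is named, an energy here is an electronic energy at ωB97M-V/def2-TZVP on geometries from B3LYP-D3(BJ)/def2-SVP in the gas phase, and a barrier is counted from the minimum at the reactant end of the path. The transition state comes with a single imaginary frequency of 647i cm-1, and the path has a single stage. How high is it? Keeping the structures of the saddle point and of the minima on both sides as B3LYP-D3(BJ)/def2-SVP gave them, the barrier in electronic energy above the minimum at the reactant end of the path in the gas phase is 71.4 kcal/mol at B3LYP-D3(BJ)/def2-SVP, 75.6 kcal/mol at M06-2X/def2-TZVP and 73.3 kcal/mol at ωB97M-V/def2-TZVP. The blind forecast of 58.0 kcal/mol for the barrier in electronic energy above the minimum at the reactant end of the path at ωB97M-V/def2-TZVP//B3LYP-D3(BJ)/def2-SVP in the gas phase came out 15.3 kcal/mol too low.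

Next we take the geometry bond by bond, beginning with the carbon-carbon bond that goes. Along the path we pass from C7-C9 measuring 1.52 Å at the reactant end of the path to C7-C9 measuring 2.00 Å at the transition state. The forecast of 2.15 Å for C7-C9 came out 0.15 Å too long, which counts as a hit. For the bond between C3 and O2, the chain starts with C3-O2 measuring 1.41 Å at the reactant end of the path, and the transition state has C3-O2 measuring 1.93 Å at the transition state. The forecast of 2.05 Å for C3-O2 came out 0.12 Å too long, which counts as a hit. The new bond has its lengths as well: the transition state has C9-O2 measuring 1.67 Å, and the path ends with C9-O2 measuring 1.36 Å at the product end of the path.

Before we ask how far each bond has come, we need one more convention: the bond orders are of Wiberg's kind, in the IAO basis and the charges are IAO charges, at B3LYP-D3(BJ)/def2-SVP. On the board we now write C9-O2 with a bond order of 0.58 at the transition state, C7-C9 with a bond order of 0.42 and C3-O2 with a bond order of 0.39. The bond order of C7-C9 at the transition state, 0.42, and that of C3-O2, 0.39, are about the same. The two ethylene carbons stand with C3-C7 with a bond order of 1.39 at the transition state.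

Charges give us a second view of the ring atoms. For the amide carbon we write C9 with a charge of 0.44 e at the reactant end of the path and C9 with a charge of 0.53 e at the transition state. For the oxygen that changes partners we write O2 with a charge of -0.23 e at the reactant end of the path and O2 with a charge of -0.24 e at the transition state.

Now the motion across the top of the path. Of the stretching of the three forming and breaking bonds in the imaginary mode, C7-C9 makes up 60%.

The remaining question is how far each bond has travelled. C9-O2 has covered 56% of the way to its product bond order at the transition state, and C7-C9 has covered 56% of the way to its product bond order. C3-O2 has covered 61% of the way to its product bond order. On average the three forming and breaking bonds stand at 58% of their change in bond order, and the same structure has a synchronicity of 0.97 at the transition state. Where, then, does this transition state sit on the path? The blind forecast that the transition state would be central holds: the transition state is central.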